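Start with what hangs on the reacting atoms in `Br[C:7]#[N+:8][O-:4].COC(=O)[C:2]#[C:1]C(F)(F)F>>COC(=O)[c:2]1[c:7](Br)[n:8][o:4][c:1]1C(F)(F)F`: bromine on C7, the ester group on C2, the trifluoromethyl group on C1, while N8 and O4 are bare. The step drawn here, read from left to right, is a 1,3-dipolar cycloaddition of a nitrile oxide to an alkyne. On the left stands `[O-:4][N+:8]#[C:7]Br`, bromonitrile oxide, a three-atom chain of C7, N8 and O4; C7-N8 is drawn as a triple bond, N8 carries a formal plus charge and O4 a formal minus charge. Its partner is `COC(=O)[C:2]#[C:1]C(F)(F)F`, an alkyne whose triple bond C2-C1 has a carbon substituent at each end: the carbonyl carbon of the methyl ester on C2, the trifluoromethyl carbon on C1. On the right stands `COC(=O)[c:2]1[c:7](Br)[n:8][o:4][c:1]1C(F)(F)F`, one neutral molecule, an isoxazole, with a five-membered ring of C2, C7, N8, O4 and C1. New on the product side are C7-C2, which puts the bromine-bearing carbon beside the ester-bearing carbon, and O4-C1, which puts the ring oxygen beside the carbon with the trifluoromethyl group. With the ring drawn in alternating bonds, C7-N8 drops to a double bond, and C2-C1 drops to a double bond as well. The two formal charges are gone on the product side. Both levels are run on one set of geometries, from B3LYP-D3(BJ)/def2-SVP; by reaction energy is meant the difference between the separate, relaxed molecules of the two sides; all energies are electronic energies in the gas phase. For this step the calculation gives a reaction energy of -82.7 kcal/mol at B3LYP/def2-SVP and of -90.1 kcal/mol at B3LYP-D3(BJ)/def2-SVP: the reaction energy shifts by -7.4 kcal/mol. Within the class, over 231 counted steps, the median shift is -7.0 kcal/mol and eight of ten fall between -8.5 kcal/mol and -5.4 kcal/mol; this step, one of those counted, lies inside that span. With a further step of this class in hand, take 7.0 kcal/mol off the value at B3LYP/def2-SVP, and the result estimates that step's reaction energy at B3LYP-D3(BJ)/def2-SVP, with a margin of 1.6 kcal/mol (how far that span reaches from its median); what the margin covers is the shift's spread among the counted steps, not the error of either level. Applied to this step, the rule turns -82.7 kcal/mol into -89.7 kcal/mol (less 7.0 kcal/mol); the value computed at B3LYP-D3(BJ)/def2-SVP is -90.1 kcal/mol; the difference, 0.4 kcal/mol, is inside the margin.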